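`C/[N+:2]([CH2-:6])=[CH:8]\C#N.CS[C:7]#[CH:1]`

A cyano group sits on C8 and a methyl group on N2 of the ylide, a methylthio group sits on C7 of the alkyne, and C1, the other alkyne carbon, carries hydrogen: `C/[N+:2]([CH2-:6])=[CH:8]\C#N.CS[C:7]#[CH:1]>>CS[C:7]1=[CH:1][CH2:6][N:2](C)[C@H:8]1C#N`. The step drawn here, read from left to right, is a 1,3-dipolar cycloaddition of an azomethine ylide to an alkyne. The reacting unit of the ylide is the open chain C6, N2, C8, with a formal positive charge on N2 and a formal negative charge on the methylene end C6. As drawn, N2 is joined to C8 by a double bond and to C6 by a single bond. C8 bears one hydrogen beside its cyano group, and C6 bears two hydrogens. The alkyne is a terminal one, with C7 and C1 joined by a triple bond, and neither molecule contains a ring. C8 bonds to C7, the carbon bearing the methylthio group, and C6 bonds to C1, the carbon bearing hydrogen. So two bonds form in this step, C8-C7 and C6-C1, both carbon-carbon single bonds. The product is a five-membered ring of C7, C1, C6, N2 and C8, with C7-C1 as its one double bond and with no formal charges. The cyano and methylthio groups stand on neighbouring ring atoms, C8 is a stereocentre drawn as a single configuration, C6 is a ring methylene, and N2 is a neutral nitrogen with three single bonds, one of them to its methyl group. Counted from the complex of the two partners: electronic energies, gas phase, geometries from B3LYP-D3(BJ)/def2-SVP throughout. Counted from the separated molecules this step's barrier at B3LYP-D3(BJ)/def2-SVP is negative, -2.7 kcal/mol: the two first bind to a complex 6.3 kcal/mol below them, and the saddle point still lies below where they started; so the barriers here count from that complex. The depth of the complex is no sharp number here: in a double-zeta basis close partners borrow each other's basis functions, and that lowers both the complex and the transition state by a few kcal/mol against the separated molecules. This step's barrier reads 3.6 kcal/mol at B3LYP-D3(BJ)/def2-SVP and 4.6 kcal/mol at B3LYP-D3(BJ)/def2-TZVP, a move by +1.0 kcal/mol. Over 137 steps of the class, computed alike, that change has a median of +0.9 kcal/mol; its middle eight tenths run from +0.2 kcal/mol to +1.4 kcal/mol: this step lies inside that span. A next step of this class computed alike: its barrier at B3LYP-D3(BJ)/def2-SVP plus the class's median, give or take 0.7 kcal/mol, is what to expect at B3LYP-D3(BJ)/def2-TZVP: it held in eight of ten or more of these steps. This step's own sum, 4.5 kcal/mol, misses its barrier at B3LYP-D3(BJ)/def2-TZVP by 0.1 kcal/mol: within the allowance; without the median added the miss is 1.0 kcal/mol; this step is one of the 137 steps counted.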